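`C=[CH:3][CH2:6][CH:5]=O`

Which of C5-H3, C3-H3 and C6-C5 has to be made, and which have to be broken, in `C=[CH:3][CH2:6][CH:5]=O>>C=[C:3]=[CH2:6].O=[CH2:5]`? A carbon-hydrogen bond forms, a carbon-carbon bond breaks, a carbon-hydrogen bond breaks and a carbon-carbon single bond becomes a double bond: this step and the other members of its class, steps that start from one molecule, taken from two public data sets and computed anew, share this pattern of bonds. In the steps of one class the same bonds change and the same ones share an atom; the members have at most 10 non-hydrogen atoms.

What is the starting molecule? It is an open-chain aldehyde, with the aldehyde group at one end of the chain and a carbon-carbon double bond at the other. The unlabelled terminal methylene carbon is double-bonded to C3. C3 bears H3 and is single-bonded to C6. C6 is a methylene carbon with two hydrogens, and it is single-bonded to C5. C5 is the aldehyde carbon, with one hydrogen and a double bond to oxygen.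

Which atoms exchange partners? C3 and C5 are not bonded to each other; both are joined to C6. C3-H3 breaks and C5-H3 forms, so H3 ends up on the aldehyde carbon. C6-C5 breaks, and the chain is cut into a fragment of three carbons and a fragment of one carbon.

What ring do the reacting atoms make? At the saddle point, C3, H3, C5 and C6 form a ring of four atoms.

What comes out? Two molecules do. In allene, C6-C3 rises to a double bond, and C3 now bears two double bonds and no hydrogen. In formaldehyde, C5 bears the former H3 beside its own hydrogen.

Measured from the minimum at the reactant end of the path, the two barriers share one level, B3LYP-D3(BJ)/def2-SVP, which also gave geometries and harmonic frequencies; the gas counts as ideal, 1 atm, 298.15 K; in this class one molecule passes through the saddle point. Zero-point energy, thermal enthalpy and entropy all change on the way up; the first two changes, and minus the temperature times the third, make the electronic barrier a free energy of activation. In free energy the barrier of this step reads 84.1 kcal/mol, in electronic energy 87.6 kcal/mol: they differ by the correction, -3.5 kcal/mol. In the 270 steps counted for this class the median correction is -3.1 kcal/mol, four in five from -6.1 kcal/mol to -2.0 kcal/mol; this step's correction lies inside that range. An estimate for a further step of the class: its electronic barrier with 3.1 kcal/mol taken off, give or take 3.0 kcal/mol; at least four counted steps in five bear that out. What the median correction gives here, 84.5 kcal/mol, misses the computed 84.1 kcal/mol by 0.4 kcal/mol: inside the margin.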